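`c1cc([C:8](=[O:5])[SiH3:1])ccn1`

Si1-O5 and Si1-C8 are the two bonds at stake in `c1cc([C:8](=[O:5])[SiH3:1])ccn1>>c1cc([C:8][O:5][SiH3:1])ccn1`.

The step drawn here, read from left to right, is a 1,2-shift of silicon from carbon to oxygen in an acylsilane.

What is the molecule on the left? A pyridine ring carries the carbonyl carbon C8 on the ring carbon opposite its nitrogen. Beyond that ring carbon, C8 has two partners: O5, through a double bond, and Si1, which bears three hydrogens. O5 is bonded to C8 alone.

What is the molecule on the right? The pyridine ring carries C8 at that ring carbon again, but C8 now has only two bonds as drawn, one to the ring and one to O5: it is a carbene carbon, with no hydrogen on it. O5 stands between C8 and Si1, and the three hydrogens sit on Si1.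

Which bonds differ between the two sides? The new bond is Si1-O5. Si1-C8 breaks. C8-O5 drops to a single bond.

Each reaction energy is taken between the reactant and the product, each at its lowest located minimum; only the level of the energy changes: the geometries are those of B3LYP-D3(BJ)/def2-SVP; the comparison is of electronic energies in the gas phase.

From B3LYP/def2-SVP to B3LYP-D3(BJ)/def2-SVP this step's reaction energy goes from 31.9 kcal/mol to 33.5 kcal/mol: the reaction energy shifts by +1.6 kcal/mol.

Over 105 counted steps of this class, the median shift is +1.8 kcal/mol and eight of ten fall between +0.9 kcal/mol and +2.8 kcal/mol; among those counted, this step lies inside that span.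

With a further step of this class in hand, its reaction energy at B3LYP/def2-SVP plus 1.8 kcal/mol stands for the one at B3LYP-D3(BJ)/def2-SVP, allowing 1.0 kcal/mol, as far as that span reaches from the median; what the margin covers is the shift's spread among the counted steps, not the error of either level.

Applied to this step, the rule turns 31.9 kcal/mol into 33.7 kcal/mol (plus 1.8 kcal/mol); at B3LYP-D3(BJ)/def2-SVP the calculation gives 33.5 kcal/mol; the difference, 0.2 kcal/mol, is inside the margin.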